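`COC(=O)CC[CH2:4][C:2](=O)[N:7]=[N+:3]=[N-:9]`

The question asks which bonds change in the step below and how the barrier of that step stands among those of its class. The reacting carbon C2 bears a carbonyl oxygen, the methylene carbon C4 and the azide chain, which runs from N7 through N3 to N9. C4 is one of three methylene groups in a row, and the other end of that row bears a methyl ester group. As drawn, the step is `COC(=O)CC[CH2:4][C:2](=O)[N:7]=[N+:3]=[N-:9]>>COC(=O)CC[CH2:4][N:7]=[C:2]=O.[N:3]#[N:9]`. The step drawn here, read from left to right, is a Curtius rearrangement. The reactant, `COC(=O)CC[CH2:4][C:2](=O)[N:7]=[N+:3]=[N-:9]`, is one open chain with two carbonyl groups, that of the ester and that on C2. Its azide chain is drawn with double bonds N7-N3 and N3-N9, a formal positive charge on N3 and a formal negative charge on N9, while N7 is joined to C2 by a single bond. Two bonds break and one forms. C4-C2 breaks, and C4-N7 forms: C4 with its chain leaves C2 and ends up on N7. N7-N3 breaks, which frees N3 and N9 as one neutral molecule, `[N:3]#[N:9]`, and N3-N9 rises to a triple bond. C2-N7 rises to a double bond. The ester group and the two other methylene groups keep all their bonds. The new molecule `COC(=O)CC[CH2:4][N:7]=[C:2]=O` ends in an isocyanate group: N7 now bears C4 and C2, C2 now bears N7 and the oxygen by two double bonds, and neither carries a formal charge. Gas phase, electronic energies, barriers from the reactant at its lowest located minimum; the geometries come from B3LYP-D3(BJ)/def2-SVP. -5.2 kcal/mol: by so much this step's barrier moves from B3LYP-D3(BJ)/def2-SVP, 36.0 kcal/mol, to B3LYP-D3(BJ)/def2-TZVP, 30.8 kcal/mol. For that change the class's median is -5.7 kcal/mol over 203 steps computed alike; eight of ten lie between -6.8 kcal/mol and -5.2 kcal/mol; this step lies at the upper edge of that span. In eight of ten or more of these steps the class's median, added to the barrier at B3LYP-D3(BJ)/def2-SVP, gave the barrier at B3LYP-D3(BJ)/def2-TZVP to within 1.1 kcal/mol: on a next step of the class computed alike allow for that much. On this step itself 36.0 kcal/mol with the median added gives 30.3 kcal/mol, 0.5 kcal/mol from the 30.8 kcal/mol at B3LYP-D3(BJ)/def2-TZVP: within that allowance.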